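Here is the reaction as drawn: `C[C:8](C)=[S+:5][O-:3].Brc1ccc([C:2]#[CH:4])cc1>>C[C:8]1(C)[S:5][O:3][CH:4]=[C:2]1c1ccc(Br)cc1`. Look at what sits on the reacting atoms, and you find two methyl groups on C8 and a para-bromophenyl ring on C2, while C4 carries a single hydrogen. As drawn, from left to right, this step is a 1,3-dipolar cycloaddition of a sulfine (a thiocarbonyl oxide) to an alkyne. What do you have on the left? In the sulfine, C8 is double-bonded to S5 and S5 is single-bonded to O3, with a formal plus charge on S5 and a formal minus charge on O3. Its partner is a benzene ring with bromine on one carbon and the alkyne on the carbon opposite, and C2 and C4 are joined by the triple bond. What do you have on the right? One neutral molecule with a five-membered ring of three carbons, one sulfur and one oxygen. Which bonds are new? C8-C2 forms, joining the methyl-bearing carbon of the sulfine to the alkyne carbon that bears the aryl ring. O3-C4 forms, joining the oxygen to the alkyne carbon that bears the hydrogen. And which are gone? No pair of atoms comes apart. C8-S5 drops to a single bond. C2-C4, a triple bond on the left, stands as a double bond on the right. Where are the formal charges? S5 and O3 carry none in the product. Electronic energies in the gas phase are used throughout; both levels are run on one set of geometries, from B3LYP-D3(BJ)/def2-SVP; each reaction energy is taken between the separate, relaxed molecules of the two sides. From B3LYP/def2-SVP to B3LYP-D3(BJ)/def2-SVP this step's reaction energy goes from -47.0 kcal/mol to -56.2 kcal/mol, a shift of -9.2 kcal/mol. Over 679 counted steps of this class, the same change of level shifts the reaction energy by -8.7 kcal/mol in the median, by -10.6 kcal/mol to -6.5 kcal/mol in eight of ten; this step, one of those counted, lies inside that span. For a further step in this class, the class's rule gives that step's reaction energy at B3LYP-D3(BJ)/def2-SVP as the one at B3LYP/def2-SVP less 8.7 kcal/mol, allowing 2.2 kcal/mol, that span's farthest reach from its median; it is the shift's spread that the margin measures: how near either level comes to the true value is another matter. On this step: -47.0 kcal/mol less 8.7 kcal/mol gives -55.7 kcal/mol; the value computed at B3LYP-D3(BJ)/def2-SVP is -56.2 kcal/mol; the difference, 0.5 kcal/mol, is inside the margin. The def2-SVP basis is too small for the bonds of oxidised sulfur. On the same geometries the more reliable ωB97M-V/def2-TZVP gives this step a reaction energy of -45.4 kcal/mol.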